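Which bonds have to be made and broken? The reaction as drawn names them: `C1CC([C:5]([CH2:8][CH2:9][CH:7]=[CH2:1])=[CH2:2])C1>>C1CC([C:5](=[CH2:8])[CH2:2][CH2:1][CH:7]=[CH2:9])C1`. C1-C2 is the bond to make, and C9-C8 is the bond to break. The step drawn here, read from left to right, is a Cope rearrangement.

What is the reactant? It is an open carbon chain that carries a cyclobutyl group, a ring of four carbons. That group stands on C5. C5 also has a double bond to the methylene end C2 and a single bond to C8. C8 and C9 are two methylene carbons in a row, and C9 is joined to C7. C7 bears one hydrogen and has a double bond to the methylene end C1.

Which atoms take part? Read along the chain, they run C2, C5, C8, C9, C7, C1, with a double bond at each end and C9-C8 in the middle. The cyclobutyl group on C5 is the one substituent on these six atoms; the other five bear only hydrogens beyond their chain neighbours.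

How do the ends of this chain meet? C1 and C2 are the two atoms that become bonded. At the saddle point the reacting atoms form a ring of six atoms, a chair.

What is new in the product? C1-C2 is the new bond, and it links two methylene carbons. C5-C2 drops to a single bond, and C1-C7 drops to a single bond. C8-C5 rises to a double bond, and C7-C9 rises to a double bond. C8 and C9 are now the methylene ends. Stripped of its labels, the product is the same structure as the reactant.

Both barriers are electronic energies in the gas phase, counted from the reactant at its lowest located minimum, on geometries from B3LYP-D3(BJ)/def2-SVP. This step's barrier reads 34.9 kcal/mol at B3LYP/def2-SVP and 32.9 kcal/mol at B3LYP-D3(BJ)/def2-SVP, a move by -2.0 kcal/mol. Over 506 steps of the class, computed alike, that change has a median of -2.6 kcal/mol; its middle eight tenths run from -5.0 kcal/mol to -1.6 kcal/mol: this step lies inside that span. For a next step of this class computed alike: add the class's median to the barrier at B3LYP/def2-SVP and allow for 2.4 kcal/mol: so near the sum came to the barrier at B3LYP-D3(BJ)/def2-SVP in eight of ten or more of these steps. For this step the sum is 32.3 kcal/mol and the barrier at B3LYP-D3(BJ)/def2-SVP 32.9 kcal/mol: 0.6 kcal/mol apart, within the allowance.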